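What can I read off the structures of this step, and how far along its path does the saddle point lie beside other steps of its class?

Start with the reaction as drawn: `CCOC(=O)/[CH:8]=[CH:9]/[CH2:4][S@@:3](C)=[O:6]>>CCOC(=O)[C@@H:8]([CH:9]=[CH2:4])[O:6][S:3]C`. Take the reacting atoms of the left-hand molecule one by one. C8 is one carbon of the alkene, and it carries one hydrogen and the ethyl ester group. C9 is the other alkene carbon, and it carries one hydrogen and is joined to C4. The double bond between C8 and C9 is drawn trans, with the ester group and C4 on opposite sides. C4 is a methylene carbon that links C9 to S3. S3 carries a methyl group, is drawn with a double bond to O6, and is a stereocentre. O6 is bonded to S3 alone. The ethyl group of the ester and the methyl group on sulfur stand outside the set of reacting atoms.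

The step drawn here, read from left to right, is a [2,3]-sigmatropic rearrangement of an allylic sulfoxide or selenoxide (the Mislow-Evans type).

Now compare the two sides atom by atom. On the right stands `CCOC(=O)[C@@H:8]([CH:9]=[CH2:4])[O:6][S:3]C`. O6 has moved from its place on sulfur alone to a bridge between S3 and C8, and S3 is no longer attached to C4. The oxygen therefore ends on C8, two bonds along the carbon chain from C4, the atom that held sulfur.

That comes to one bond that forms and one that breaks. C8-O6 forms. C4-S3 breaks. Three further bonds change their order as drawn. C9-C4 rises to a double bond. C8-C9 drops to a single bond. S3-O6 drops to a single bond.

The product carries its groups like this. C8 is now a stereocentre, bearing the ester group, one hydrogen, O6 and C9. C9 and C4 make up a vinyl group with C4 as its methylene end. O6 links C8 to S3, and S3 keeps its methyl group. In the transition state the ester carbonyl group is s-cis to the reacting C8-C9 double bond, and there the reacting atoms form a ring of five atoms: C8, C9, C4, S3 and O6.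

Counted from the minimum at the reactant end of the path, the energies are electronic, at B3LYP-D3(BJ)/def2-SVP in the gas phase; how far a bond has come is measured by the share made of its change in Wiberg bond order from end to end of the path. 12.6 kcal/mol up to the saddle point, -2.5 kcal/mol from end to end of the path. At the saddle point C8-O6 measures 2.03 Å (bond order 0.39) and C4-S3 measures 2.62 Å (bond order 0.27). On the mean the two forming and breaking bonds have come 53% of their way at the saddle point; the 96 steps of its class computed alike show a median of 45%, eight of ten between 39% and 49%: this step lies over the upper end of that span. Halved at the median of their reaction energies, -10.2 kcal/mol, these steps show a median of 43% at the saddle points of the more downhill half and of 47% in the other half: in this class the bonds have come less far at the saddle points of the more downhill steps; this step is of the less downhill half. Beside two other classes computed alike, from the most downhill on, each with its median reaction energy and the median of how far the bonds have come at its saddle points: 47 steps of the kind a 1,3-dipolar cycloaddition of a nitrile imine to a nitrile: -78.0 kcal/mol, 17%; this step's own class, 96 steps: -10.2 kcal/mol, 45%; 201 steps of the kind a loss of carbon dioxide from a 1,3,4-oxathiazol-2-one to a nitrile sulfide: +8.4 kcal/mol, 62%. In this step's class the bonds have come within 6 points of the class's median in eight of ten or more of the steps: so much to allow for on a next step of the class; less far the more downhill that next step is. Oxidised sulfur needs a larger basis than def2-SVP. With the geometries unchanged, a better level, ωB97M-V/def2-TZVP, gives this step a barrier of 26.6 kcal/mol and a reaction energy of +6.3 kcal/mol. In electronic energy the step is therefore uphill, not downhill. At ωB97M-V/def2-TZVP the median reaction energy for this step's class would be about -1 kcal/mol in place of -10.2 kcal/mol. At ωB97M-V/def2-TZVP the median reaction energy for the loss of carbon dioxide from a 1,3,4-oxathiazol-2-one to a nitrile sulfide would be about +17 kcal/mol in place of +8.4 kcal/mol. In solution an allylic sulfoxide is as a rule more stable than its sulfenate, so that rearrangement usually runs slightly uphill.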